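`CC(C)C[C@:6]1(C(F)(F)F)[CH2:7][C:4](=O)[O:2]1`

Two bonds to break, C7-C4 and C6-O2, in this reaction: `CC(C)C[C@:6]1(C(F)(F)F)[CH2:7][C:4](=O)[O:2]1>>CC(C)C[C:6](C(F)(F)F)=[CH2:7].O=[C:4]=[O:2]`. The step drawn here, read from left to right, is a loss of carbon dioxide from a beta-lactone ([2+2] cycloreversion to an alkene).

Notes on the reactant, `CC(C)C[C@:6]1(C(F)(F)F)[CH2:7][C:4](=O)[O:2]1`. Its four-membered ring runs C6, C7, C4, O2 and back to C6. C6 is the quaternary ring carbon: it carries the isobutyl group and the trifluoromethyl group, and its other two bonds are the ring bonds to C7 and O2. It is the one stereocentre in the molecule, drawn with a defined configuration. C7 is a methylene with two hydrogens, bonded to C6 and C4. C4 is the carbonyl carbon of the lactone: it has a double bond to an unlabelled oxygen outside the ring and a single bond to the ring oxygen O2. O2 is bonded to C4 and C6 and bears nothing else.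

The four ring bonds make two pairs. C7-C4 and C6-O2 have no atom in common, and both break. C7-C6 and O2-C4 are the other pair, and each rises to a double bond. No hydrogen is transferred, and no new connection appears between atoms that were apart in the reactant.

One molecule gives two. The alkene `[CH2:7]=[C:6](CC(C)C)C(F)(F)F` has its new double bond at C7-C6, with a terminal methylene at C7 and both substituents on C6, where the stereocentre is gone. The carbon dioxide `O=[C:4]=[O:2]` holds C4 with double bonds to O2 and to the former carbonyl oxygen.

Counted from the reactant at its lowest located minimum: electronic energies, gas phase, geometries from B3LYP-D3(BJ)/def2-SVP throughout. 39.4 kcal/mol at B3LYP/def2-SVP, 39.0 kcal/mol at B3LYP-D3(BJ)/def2-SVP: this step's barrier moves by -0.4 kcal/mol between the two. Its class, 166 steps computed alike, has a median of -0.8 kcal/mol for that change, with eight of ten from -1.3 kcal/mol to -0.5 kcal/mol: this step lies over the upper end of that span. A next step of this class computed alike: its barrier at B3LYP/def2-SVP plus the class's median, give or take 0.5 kcal/mol, is what to expect at B3LYP-D3(BJ)/def2-SVP: it held in eight of ten or more of these steps. For this step too the sum came within the allowance: 38.6 kcal/mol, 0.4 kcal/mol from its barrier at B3LYP-D3(BJ)/def2-SVP.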